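In `Br[c:8]1nc[cH:5][n:9][n:2]1.Clc1ccccc1C[C:7]#[CH:6]>>Clc1ccccc1C[c:7]1[c:8](Br)nc[cH:5][cH:6]1.[N:9]#[N:2]`, the bonds C8-C7 and C5-C6 have to be made and the bonds C8-N2 and N9-C5 have to be broken. In the six-membered ring of `Br[c:8]1nc[cH:5][n:9][n:2]1`, C8 carries the bromine and is bonded to N2, N2 is bonded to N9, and N9 is bonded to C5. C7 and C6 are the two alkyne carbons of `[CH:6]#[C:7]Cc1ccccc1Cl`: C7 carries the methylene group that leads to the chlorophenyl ring, and C6 carries a hydrogen. C7 and C8 are neighbours in the new six-membered ring of `Clc1ccccc1C[c:7]1[cH:6][cH:5]cn[c:8]1Br`, which holds one nitrogen atom and keeps the bromine on C8, while N2 and N9 leave as `N#N`. The saddle point and the minima on both sides were optimised at B3LYP-D3(BJ)/def2-SVP in the gas phase. The step drawn here, read from left to right, is a Diels-Alder reaction of a triazine or pyridazine with an alkyne in which dinitrogen leaves in the same kinetic step. From the saddle point the path followed at this level leads down to the aromatic ring and dinitrogen and passes the bicyclic adduct's geometry without stopping at a minimum.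

How high does the saddle point stand above the two reactants, and how far does that number differ when other levels are applied to the same structures? What reaction energy does each of these levels give?

Energies need a convention: here the level is B3LYP-D3(BJ)/def2-SVP in the gas phase, energies are told in electronic energy and a barrier is measured from the separated molecules, save where something else is named. The step carries a barrier that comes to 19.6 kcal/mol in electronic energy above the separated molecules at B3LYP-D3(BJ)/def2-SVP in the gas phase. A first single point on the same structures returns a barrier that comes to 18.5 kcal/mol in electronic energy above the separated molecules at B3LYP-D3(BJ)/6-31G(d)//B3LYP-D3(BJ)/def2-SVP in the gas phase. The second single point gives a barrier that comes to 16.9 kcal/mol in electronic energy above the separated molecules at PBE0-D3(BJ)/def2-SVP//B3LYP-D3(BJ)/def2-SVP in the gas phase. The third brings a barrier that comes to 19.4 kcal/mol in electronic energy above the separated molecules at PBE0-D3(BJ)/def2-TZVP//B3LYP-D3(BJ)/def2-SVP in the gas phase.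

Now the whole reaction. On the optimised structures, the calculation arrives at a reaction energy of -103.7 kcal/mol in electronic energy between the separate, relaxed molecules of the two sides at B3LYP-D3(BJ)/def2-SVP in the gas phase. The first single point returns a reaction energy of -102.9 kcal/mol in electronic energy between the separate, relaxed molecules of the two sides at B3LYP-D3(BJ)/6-31G(d)//B3LYP-D3(BJ)/def2-SVP in the gas phase. The second gives a reaction energy of -104.8 kcal/mol in electronic energy between the separate, relaxed molecules of the two sides at PBE0-D3(BJ)/def2-SVP//B3LYP-D3(BJ)/def2-SVP in the gas phase. The third brings a reaction energy of -101.9 kcal/mol in electronic energy between the separate, relaxed molecules of the two sides at PBE0-D3(BJ)/def2-TZVP//B3LYP-D3(BJ)/def2-SVP in the gas phase.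

The shifts of the barrier against the geometry's own level come in the same order. For the first single point, in electronic energy in the gas phase, the change from B3LYP-D3(BJ)/def2-SVP to B3LYP-D3(BJ)/6-31G(d)//B3LYP-D3(BJ)/def2-SVP lowers the barrier, counted from the separated molecules, by 1.1 kcal/mol. For the second, in electronic energy in the gas phase, the change from B3LYP-D3(BJ)/def2-SVP to PBE0-D3(BJ)/def2-SVP//B3LYP-D3(BJ)/def2-SVP lowers the barrier, counted from the separated molecules, by 2.7 kcal/mol. For the third, in electronic energy in the gas phase, the change from B3LYP-D3(BJ)/def2-SVP to PBE0-D3(BJ)/def2-TZVP//B3LYP-D3(BJ)/def2-SVP moves the barrier, counted from the separated molecules, by 0.2 kcal/mol: the two values count as about the same.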